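`COC(=O)[C:1](/[CH:9]=[N:5]/c1cccc(OC)c1)=[N+:2]=[N-:4]`

The bonds to be made and broken lie among C1, C9, N5, N4 and N2 in this reaction: `COC(=O)[C:1](/[CH:9]=[N:5]/c1cccc(OC)c1)=[N+:2]=[N-:4]>>COC(=O)[c:1]1[cH:9][n:5](-c2cccc(OC)c2)[n:4][n:2]1`. The step drawn here, read from left to right, is a ring closure of an alpha-diazoimine to a 1,2,3-triazole.

What does the reactant hold? Its reacting atoms form an open chain. C1 is the diazo carbon: it bears the methyl ester group, is joined to C9 by a single bond and carries the diazo unit, with N2 formally positive in the middle and N4 formally negative at the end. C9 bears one hydrogen and is drawn with a double bond to N5, the imine nitrogen. N5 bears a phenyl ring with a methoxy group meta to the point of attachment.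

Which bond is made? N5-N4 forms, joining the imine nitrogen to the end nitrogen of the diazo unit.

Which bonds are broken? None between these atoms as drawn: each pair bonded in the reactant stays bonded in the product.

What becomes of the bonds already there? C9-C1 is drawn single in the reactant, N5-C9, C1-N2 and N2-N4 are drawn double, and in the product all four are bonds of the new ring.

What is new in the product? A five-membered ring closes through C1, C9, N5, N4 and N2, with its three nitrogens in a row. The formal charges of the reactant are gone. N2 and N4 are ring nitrogens that carry no substituent. C1 still bears the ester group, C9 its hydrogen and N5 its aryl group.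

Electronic energies in the gas phase, barriers from the reactant at its lowest located minimum; both levels on geometries from B3LYP-D3(BJ)/def2-SVP. At B3LYP/def2-SVP this step's barrier is 7.6 kcal/mol, at B3LYP-D3(BJ)/def2-SVP 6.9 kcal/mol: a move by -0.7 kcal/mol. For that change the class's median is -0.6 kcal/mol over 65 steps computed alike; eight of ten lie between -1.0 kcal/mol and +0.2 kcal/mol; this step lies inside that span. The barrier at B3LYP/def2-SVP with the class's median added came within 0.8 kcal/mol of the barrier at B3LYP-D3(BJ)/def2-SVP in eight of ten or more of these steps: allow for as much on a next step of the class. For this step the sum is 7.0 kcal/mol and the barrier at B3LYP-D3(BJ)/def2-SVP 6.9 kcal/mol: 0.1 kcal/mol apart, within the allowance; with nothing added the two barriers lie 0.7 kcal/mol apart; this step is itself among the 65 steps counted.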